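`F[C:8]([CH:1]=[CH2:5])=[CH2:9].O=C1C=C(Cl)C(=O)[CH:3]=[CH:2]1`

Which bonds have to be made, and which have to give way? In every member of this series C5-C2 forms and C9-C3 forms. C2-C3 drops to a single bond, C5-C1 drops to a single bond and C8-C9 drops to a single bond, while C1-C8 rises to a double bond. No pair of atoms comes apart. One member's reaction is enough to check that inventory: `F[C:8]([CH:1]=[CH2:5])=[CH2:9].O=C1C=C(Cl)C(=O)[CH:3]=[CH:2]1>>O=C1C=C(Cl)C(=O)[C@H:3]2[CH2:9][C:8](F)=[CH:1][CH2:5][C@@H:2]12`. The reacting atoms form a ring of six atoms at the transition state in all four members, with C1, C5, C8 and C9 from the diene and C2 and C3 from the second reactant.

What, then, has to be known about the differences? The second reactant is the same throughout: `O=C1[CH:2]=[CH:3]C(=O)C(Cl)=C1`. Its chlorine is bonded to a ring carbon outside the reacting atoms, and C2 and C3 each carry one hydrogen and are each bonded to a carbonyl carbon. The diene is what changes. It is `C=CC(=C)F` in the fluoro member, `C=CC(=C)Cl` in the chloro member, `C=CC(=C)Br` in the bromo member and `C=CC(=C)C` in the methyl member.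

Where does the varied group stand relative to the new bonds? It stands on C8, an inner carbon of the diene, bonded to C1 and C9. C9 is a methylene end, and C8 is its direct neighbour. C5 is the other methylene end, and C1 lies between it and C8. In each product the group still stands on C8, now a ring carbon. As drawn, the members fall into two sets: fluoro, chloro and bromo attach a halogen atom to C8, and methyl attaches a carbon atom.

Three questions are open. How high is the barrier in each member? What is the reaction energy of each? And does anything at the transition state itself differ from one member to the next?

The barrier needs a stated convention before any value means anything. The level is ωB97M-V/def2-TZVP//B3LYP-D3(BJ)/def2-SVP in the gas phase and the energies are given in electronic energy, unless something else is named; a barrier is counted from the separated molecules. Across the series the calculation places the members in rising order of the barrier in electronic energy above the separated molecules at ωB97M-V/def2-TZVP//B3LYP-D3(BJ)/def2-SVP in the gas phase: the methyl member, 11.8 kcal/mol; the bromo member, 13.1 kcal/mol, and the chloro member, 13.3 kcal/mol, about the same; the fluoro member, 14.6 kcal/mol. The four values span a range of 2.8 kcal/mol between the lowest and the highest value of the barrier in electronic energy above the separated molecules at ωB97M-V/def2-TZVP//B3LYP-D3(BJ)/def2-SVP in the gas phase in the series.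

What about the two sides of the reaction? A barrier says nothing on its own about the energy between them, and that has to be taken one member at a time. The calculation finds a reaction energy of -44.9 kcal/mol in electronic energy between the separate, relaxed molecules of the two sides at ωB97M-V/def2-TZVP//B3LYP-D3(BJ)/def2-SVP in the gas phase for the fluoro member. Beside it stands a reaction energy of -45.8 kcal/mol in electronic energy between the separate, relaxed molecules of the two sides at ωB97M-V/def2-TZVP//B3LYP-D3(BJ)/def2-SVP in the gas phase for the chloro member. Then comes a reaction energy of -46.0 kcal/mol in electronic energy between the separate, relaxed molecules of the two sides at ωB97M-V/def2-TZVP//B3LYP-D3(BJ)/def2-SVP in the gas phase for the bromo member. The remaining value is a reaction energy of -45.8 kcal/mol in electronic energy between the separate, relaxed molecules of the two sides at ωB97M-V/def2-TZVP//B3LYP-D3(BJ)/def2-SVP in the gas phase for the methyl member.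

The saddle point between the two sides is the next thing to inspect, and the terms for it have to be fixed. By bond order is meant the Wiberg bond order in the IAO basis, by charge the IAO charge, at B3LYP-D3(BJ)/def2-SVP. Where on the path does it lie? The transition state is early in all four members.

Which of the two new bonds has come further, C5-C2 or C9-C3? The varied group is bonded to a neighbour of C9, and that alone answers nothing. The optimised structures show C5-C2 at 2.22 Å and C9-C3 at 2.25 Å at the transition state of the fluoro member, and C5-C2 at 2.25 Å and C9-C3 at 2.25 Å at the transition state of the chloro member. The remaining pair shows C5-C2 at 2.24 Å and C9-C3 at 2.25 Å at the transition state of the bromo member, and C5-C2 at 2.25 Å and C9-C3 at 2.25 Å at the transition state of the methyl member. Do those lengths amount to a difference in progress? C9-C3 and C5-C2 are about equally far along at the transition state of the fluoro member. Likewise, at the transition state of the chloro member, C9-C3 and C5-C2 are about equally far along, and at the transition state of the bromo member, C9-C3 and C5-C2 are about equally far along. And at the transition state of the methyl member, C5-C2 and C9-C3 are about equally far along.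

One quantity remains to be asked of the same saddle point: the charge on the reacting atoms. C9 is bonded to C8, the carbon that bears the group. What does C9 carry in each member? Here the calculation lines up the members in rising order of the charge on C9 at the transition state: the fluoro member, -0.29 e; the chloro member, -0.25 e, and the bromo member, -0.24 e, and the methyl member, -0.24 e, about the same.

What of the other methylene end, with C1 between it and C8? The structures show a charge of -0.22 e on C5 at the transition state of the fluoro member, and a charge of -0.23 e on C5 at the transition state of the chloro member. The remaining pair shows a charge of -0.23 e on C5 at the transition state of the bromo member, and a charge of -0.23 e on C5 at the transition state of the methyl member.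

And the two carbons of the second reactant, which bear no varied group at all? The calculation has a charge of -0.18 e on C2 at the transition state of the fluoro member, and a charge of -0.17 e on C3. The methyl side of the series shows a charge of -0.18 e on C2 at the transition state of the methyl member, and a charge of -0.17 e on C3.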